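`Fc1cc(F)cc(-c2cc[c:6]3c(c2)[c:1]([C:4](=[O:8])[O-:9])[n:5][o:10]3)c1`

What has to break? Two bonds: C4-C1, which holds the carboxylate carbon on the ring, and N5-O10, the nitrogen-oxygen link inside the ring. The reaction as drawn is `Fc1cc(F)cc(-c2cc[c:6]3c(c2)[c:1]([C:4](=[O:8])[O-:9])[n:5][o:10]3)c1>>[O:8]=[C:4]=[O:9].Fc1cc(F)cc(-c2cc[c:6]([O-:10])c([C:1]#[N:5])c2)c1`.

Reading the two sides gives the rest of the account. The reactant is a fused bicycle, and its five-membered ring carries the carboxylate group. A difluorophenyl group stands on the six-membered ring and appears unchanged on the product side. C1-N5 is a ring bond on the left and the triple bond of a cyano group on the right. O10 is bonded to both N5 and C6 on the left, and on the right it is bonded to C6 alone and bears the negative charge, which O9 bears on the left. C4 leaves with O8 and O9 as carbon dioxide, with C4-O9 rising from a single to a double bond.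

The step drawn here, read from left to right, is a Kemp decarboxylation, in which a 1,2-benzisoxazole-3-carboxylate loses carbon dioxide as the N-O bond breaks, drawn as one step.

A sceptic now has to ask what a single figure for this step can mean. How high is the saddle point? From which zero is that height counted? How far does the figure depend on the level of theory applied to the same structures? A barrier needs its energy, zero, level and medium named. What follows is electronic energy at ωB97M-V/def2-TZVP on geometries from B3LYP-D3(BJ)/ma-def2-SVP (with p functions on hydrogen) in a conductor-like polarizable continuum model of acetonitrile, with each barrier counted from the reactant at its lowest located minimum, wherever nothing else is named; the geometries were optimised in that medium too. On that count, the step has a barrier that comes to 27.8 kcal/mol in electronic energy above the reactant at its lowest located minimum at ωB97M-V/def2-TZVP//B3LYP-D3(BJ)/ma-def2-SVP (with p functions on hydrogen) in a conductor-like polarizable continuum model of acetonitrile.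

The zero comes up for inspection next. The path has a minimum at its reactant end, and this is a starting point of its own. Counted from there, the calculation gives a barrier that comes to 27.7 kcal/mol in electronic energy above the minimum at the reactant end of the path at ωB97M-V/def2-TZVP//B3LYP-D3(BJ)/ma-def2-SVP (with p functions on hydrogen) in a conductor-like polarizable continuum model of acetonitrile.

Then comes the level. The energy can be evaluated again with other functionals while the geometries stay untouched. Level after level on the same structures (the saddle point and the minima on both sides, from B3LYP-D3(BJ)/ma-def2-SVP (with p functions on hydrogen)), the barrier in electronic energy above the reactant at its lowest located minimum in a conductor-like polarizable continuum model of acetonitrile reads 19.8 kcal/mol at B3LYP-D3(BJ)/ma-def2-SVP (with p functions on hydrogen), 28.8 kcal/mol at M06-2X/def2-TZVP, 23.9 kcal/mol at PBE0-D3(BJ)/def2-TZVP, 26.3 kcal/mol at ωB97X-D/def2-TZVP and 27.8 kcal/mol at ωB97M-V/def2-TZVP.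

What remains to be known is where the step leads, to carbon dioxide and the anion with its cyano group.

The path shows a -26.4 kcal/mol reaction energy in electronic energy between the minima at the two ends of the path at B3LYP-D3(BJ)/ma-def2-SVP (with p functions on hydrogen) in a conductor-like polarizable continuum model of acetonitrile.

The step has a -27.0 kcal/mol reaction energy in electronic energy between the minima at the two ends of the path at ωB97M-V/def2-TZVP//B3LYP-D3(BJ)/ma-def2-SVP (with p functions on hydrogen) in a conductor-like polarizable continuum model of acetonitrile.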